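What sits on the atoms that react? In the one ketene, `C[C:6](Cl)=[C:7]=O`, C6 carries a methyl group and a chlorine atom and is double-bonded to C7, the central carbon, which holds the ketene oxygen. In the other ketene, `COC(C)=[C:1]=[O:4]`, C1 is the central carbon and O4 is its oxygen, and the carbon next to C1 carries a methoxy group and a methyl group. The chlorine stands directly on a reacting atom, while the methoxy group stands one carbon away from C1.

Which bonds have to change? The step as drawn is `C[C:6](Cl)=[C:7]=O.COC(C)=[C:1]=[O:4]>>CO/C(C)=[C:1]1\[C@:6](C)(Cl)[C:7](=O)[O:4]1`. As drawn, from left to right, this step is a [2+2] cycloaddition of two ketenes to a 4-alkylidene beta-lactone (the diketene type). Two bonds form, C6-C1 and C7-O4. Each partner brings one double bond of its cumulene to the ring: C6-C7 from the one ketene, C1-O4 from the other. C6-C7 and C1-O4 each drop to a single bond. The double bond between C1 and the carbon that bears the methoxy group stays in place and stands outside the ring. The ring of the drawn product has four atoms.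

What should the substituents do? The forecaster reasoned that the methoxy group would push electron density into its cumulene and make C1 and O4 more nucleophilic. It reasoned that the chlorine would make C7 more electrophilic. The forecaster expected an electron-rich ketene to pair with an electron-poor one, and it judged the height of the barrier from this favourable pairing.

Which bond should lead, and what shape should the path have? The forecaster expected C6-C1 to develop ahead of C7-O4. It pictured some zwitterionic character building up at that contact, with negative charge on O4 and positive charge that it mistakenly thought the methoxy group would stabilise (that positive charge would lie on C7, which is not conjugated with the methoxy group). It expected O4 to swing in and close onto C7 only then. The forecaster reasoned that no separate intermediate would appear, so the path should have a single stage. It expected the transition state to lie in the middle of the path.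

Now for numbers on the path. The level is B3LYP-D3(BJ)/def2-SVP in the gas phase and the energies are given in electronic energy, unless something else is named; a barrier is counted from the complex of the two partners. By bond order is meant the Wiberg bond order in the IAO basis. Two distances are worth following from here on, C6-C1 and C7-O4. Where do they stand at the head of the stretch in which the bonds change? 1% into the stretch of the path in which the bonds change, the electronic energy at B3LYP-D3(BJ)/def2-SVP in the gas phase stands at 10.2 kcal/mol above the complex of the two partners; C6-C1 is 2.47 Å long (bond order 0.09), C7-O4 is 2.66 Å long (0.02).

Where along this stretch does the transition state lie? The transition state lies at 31% of the stretch of the path in which the bonds change. The blind forecast that the transition state would be central does not hold: judged by how far the bond changes have come, the transition state is early.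

How high is that transition state? The calculation gives a barrier of 18.4 kcal/mol in electronic energy above the complex of the two partners at B3LYP-D3(BJ)/def2-SVP in the gas phase. Beside it stands a barrier of 18.4 kcal/mol in electronic energy above the complex of the two partners at ωB97M-V/def2-TZVP//B3LYP-D3(BJ)/def2-SVP in the gas phase. On the height of the climb, the blind forecast of 22.0 kcal/mol for the barrier in electronic energy above the complex of the two partners at B3LYP-D3(BJ)/def2-SVP in the gas phase was 3.6 kcal/mol too high.

What do the two contacts look like beyond the transition state? The next place to look is the middle of the stretch, with the same two distances and their bond orders. 50% into the stretch of the path in which the bonds change, the electronic energy at B3LYP-D3(BJ)/def2-SVP in the gas phase stands at 10.0 kcal/mol above the complex of the two partners; C6-C1 is 1.63 Å long (bond order 0.80), C7-O4 is 2.14 Å long (0.31). The point at 50% of that stretch is not the path's end: its energy stands 48.3 kcal/mol above the minimum at the product end of the path. The step has a reaction energy in electronic energy between the minima at the two ends of the path at B3LYP-D3(BJ)/def2-SVP in the gas phase that comes to -38.3 kcal/mol.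

Do the two bonds change together or one after the other? C6-C1 reaches half of its change at 33% of the stretch of the path in which the bonds change, and C7-O4 reaches half of its change at 63% of that stretch. At the transition state, C6-C1 is further along than C7-O4. As for the sequence, the blind forecast that C6-C1 would change before C7-O4 along the path holds: along the path C7-O4 lags behind C6-C1.

How many stages does the path pass through? The forecast that the path would run in one stage holds: the path has a single stage.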